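The one bond to be made in `C/[N:2]=[CH:9]/[C:1](C1CCC1)=[N+:5]=[N-:3]>>C[n:2]1[cH:9][c:1](C2CCC2)[n:5][n:3]1` is N2-N3, and the bonds that change in drawn order lie along the chain between those two atoms. The step drawn here, read from left to right, is a ring closure of an alpha-diazoimine to a 1,2,3-triazole. The reactant holds an open chain of five atoms, N2, C9, C1, N5 and N3, with the imine nitrogen N2 at one end and the terminal diazo nitrogen N3 at the other. N2 bears a methyl group and is double-bonded to C9, which bears one hydrogen and is single-bonded to C1. C1 carries a cyclobutane ring and is double-bonded to N5 of the diazo group, where N5 has a formal positive charge and N3 a formal negative charge. N2-N3 closes the chain into a five-membered ring. N2-C9 and C1-N5 drop to single bonds, and C9-C1 rises to a double bond. In the product the formal charges are gone, N2 bears its methyl group between the ring neighbours C9 and N3, and N3 is a ring atom bonded to N2 and N5. Barriers from the reactant at its lowest located minimum, in electronic energy, in the gas phase, on geometries optimised at B3LYP-D3(BJ)/def2-SVP. Between M06-2X/def2-TZVP and ωB97M-V/def2-TZVP this step's barrier moves by -2.8 kcal/mol: from 12.8 kcal/mol to 10.0 kcal/mol. Among the 92 steps of its class computed alike the median move is -2.4 kcal/mol; between -3.0 kcal/mol and -2.0 kcal/mol lie eight of ten: this step lies inside that span. The ωB97M-V/def2-TZVP barrier of a next step computed alike is estimated from its M06-2X/def2-TZVP barrier by adding the class's median, and 0.6 kcal/mol is the allowance: eight of ten or more of the steps counted came within the allowance. By themselves this step's two barriers differ by 2.8 kcal/mol; counting the median in, the sum is 10.4 kcal/mol, the distance 0.4 kcal/mol: within the allowance. This step is one of the 92 steps counted.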